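Groups on the reacting atoms, read straight off the drawing: `[N-:6]=[N+:9]=[O:2].CCC(=O)[C:1](C)=[CH2:7]>>CCC(=O)[C@:1]1(C)[O:2][N:9]=[N:6][CH2:7]1`. As drawn, from left to right, this step is a 1,3-dipolar cycloaddition of nitrous oxide to an alkene. On the left, nitrous oxide `[N-:6]=[N+:9]=[O:2]` is a chain of three atoms, with N9 in the middle. N9 carries the formal positive charge, N6 at one end carries the formal negative charge, and O2 stands at the other end. The alkene partner `[CH2:7]=[C:1](C)C(=O)CC` is a ketone. Its reacting carbon C1 carries a methyl group and, directly attached, the carbonyl carbon, with an ethyl group on the other side of that carbonyl. C7, the other alkene carbon, is a methylene end with two hydrogens. On the right, `CCC(=O)[C@@:1]1(C)[CH2:7][N:6]=[N:9][O:2]1` is one neutral molecule built around a five-membered ring: C1, O2, N9, N6, C7, with a double bond between the two nitrogens. Two bonds form, O2-C1 and N6-C7: the oxygen end of the chain bonds to the carbon bearing the methyl and carbonyl groups, and the nitrogen end bonds to the methylene carbon. As drawn, O2-N9 drops to a single bond, and C1-C7 drops to a single bond. In the product, C1 has four different neighbours, namely the methyl group, the carbonyl carbon, O2 and C7, and it is drawn as a stereocentre with one defined configuration. By reaction energy is meant the difference between the separate, relaxed molecules of the two sides; the two levels differ in how the energy is computed, not in the structures: the geometries are those of B3LYP-D3(BJ)/def2-SVP; the comparison is of electronic energies in the gas phase. From B3LYP-D3(BJ)/def2-SVP to B3LYP-D3(BJ)/def2-TZVP this step's reaction energy goes from -6.7 kcal/mol to -2.8 kcal/mol: a shift of +3.9 kcal/mol. For this class (284 counted steps), the median shift is +4.0 kcal/mol and eight of ten fall between +3.4 kcal/mol and +4.7 kcal/mol; this step, one of those counted, lies inside that span. Given a further step of the class, the reaction energy at B3LYP-D3(BJ)/def2-TZVP is estimated as the one at B3LYP-D3(BJ)/def2-SVP plus 4.0 kcal/mol, give or take 0.7 kcal/mol, that span's farthest reach from its median; what the margin covers is the shift's spread among the counted steps, not the error of either level. This step by the rule: -6.7 kcal/mol plus 4.0 kcal/mol comes to -2.7 kcal/mol; the value computed at B3LYP-D3(BJ)/def2-TZVP is -2.8 kcal/mol, a gap of 0.1 kcal/mol, inside the margin; taken over unchanged, the value at B3LYP-D3(BJ)/def2-SVP would lie 3.9 kcal/mol from the one at B3LYP-D3(BJ)/def2-TZVP.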